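Put yourself where the forecaster stood. It saw the structures, the bonds that change, the level, the medium and the question, and it saw no number of the calculation. The step as drawn is `N#C[C:4]1=[C:1](OC(F)(F)F)[C@@H:2]2O[C@H:8]1[CH:3]=[CH:5]2>>N#C[c:4]1[c:1](OC(F)(F)F)[cH:2]o[cH:8]1.[CH:5]#[CH:3]`. What can you read off that drawing? Atoms C2 and C8 are the two bridgeheads, and the oxygen links them. One bridge runs through C1 and C4, joined by a double bond, with the trifluoromethoxy group on C1 and the cyano group on C4. The other bridge consists of C5 and C3, also joined by a double bond, and it carries only hydrogens. The bonds C2-C5 and C8-C3 break. C3 and C5 leave as acetylene, and the ring of C1, C2, the oxygen, C8 and C4 remains as the furan. As drawn, from left to right, this step is a retro-Diels-Alder loss of an alkyne from a 7-oxanorbornadiene to a furan.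

So what would you guess from the drawing alone? Take the barrier. The forecaster reasoned that the two groups on the retained bridge would neither help nor hinder, because the breaking bonds would sit at saturated carbons. The forecaster expected a barrier that moderate heating would cross.

What about the two breaking bonds? The forecaster reasoned that near symmetry would keep their lengths close. It reasoned that pi character building at C8 could spread onto the cyano group at C4, and it expected C8-C3 to be slightly longer than C2-C5.

And the look of the transition state? The forecaster pictured both bonds stretched beyond their reactant length yet still far from separated. The forecaster concluded that the transition state would be central.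

Now open the calculation. The level is PBE0-D3(BJ)/def2-SVP//B3LYP-D3(BJ)/def2-SVP in the gas phase, the energies are given in electronic energy and a barrier is counted from the reactant at its lowest located minimum, unless something else is named. How high is the barrier? The calculation arrives at a 45.2 kcal/mol barrier in electronic energy above the reactant at its lowest located minimum at PBE0-D3(BJ)/def2-SVP//B3LYP-D3(BJ)/def2-SVP in the gas phase. The blind forecast of 28.0 kcal/mol for the barrier in electronic energy above the reactant at its lowest located minimum at PBE0-D3(BJ)/def2-SVP//B3LYP-D3(BJ)/def2-SVP in the gas phase lies 17.2 kcal/mol under the calculated value. The step as a whole carries a 29.2 kcal/mol reaction energy in electronic energy between the separate, relaxed molecules of the two sides at PBE0-D3(BJ)/def2-SVP//B3LYP-D3(BJ)/def2-SVP in the gas phase.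

Back to the structures, one bond at a time. Follow the bond at C2 along the path: you start with C2-C5 measuring 1.55 Å at the reactant end of the path and you reach C2-C5 measuring 2.21 Å at the transition state. The forecast of 2.14 Å for C2-C5 is 0.07 Å shorter than the calculated value and counts as a hit. Now do the same at C8, where you start with C8-C3 measuring 1.55 Å at the reactant end of the path and arrive at C8-C3 measuring 2.13 Å at the transition state. The forecast of 2.18 Å for C8-C3 is 0.05 Å longer than the calculated value and counts as a hit. Set the two side by side. C8-C3 at the transition state, 2.13 Å, is shorter than C2-C5, 2.21 Å. The blind forecast that C8-C3 would be slightly longer than C2-C5 does not hold.

Now you need a second scale. Charges are IAO charges and bond orders are Wiberg bond orders in the IAO basis, at B3LYP-D3(BJ)/def2-SVP. What does it say of the pair that breaks? The bond order of C2-C5 at the transition state, 0.35, and that of C8-C3, 0.40, are about the same. The five-membered ring shows a bond order of 1.30 for C2-C1 at the transition state, a bond order of 1.24 for C4-C8 and a bond order of 1.38 for C1-C4. The carbons that leave are joined by a bond order of 2.51 for C3-C5.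

What do the charges on those leaving carbons do? You go from C3 with a charge of -0.14 e at the reactant end of the path to C3 with a charge of -0.21 e at the transition state. Its partner goes from C5 with a charge of -0.16 e at the reactant end of the path to C5 with a charge of -0.20 e at the transition state. At the bridgeheads you go from C2 with a charge of 0.06 e at the reactant end of the path to C2 with a charge of 0.01 e at the transition state. The other bridgehead goes from C8 with a charge of 0.09 e at the reactant end of the path to C8 with a charge of 0.08 e at the transition state.

What is the shape of the whole path? The path has a single stage. The saddle point carries a synchronicity of 0.96 at the transition state. And how far have the breaking bonds come there? C2-C5 stands at 64% of its change in bond order at the transition state. C8-C3 stands at 59% of its change in bond order. The two breaking bonds have made 61% of their change in bond order on average. The blind forecast that the transition state would be central does not hold: the transition state is late. On the same geometries the more reliable ωB97M-V/def2-TZVP gives this step a reaction energy of +20.6 kcal/mol.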